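`CO[C@H:8]1[C:9](=O)[CH:2]=[C:7]1c1cccc(C#N)c1`

What exactly changes, atom by atom, between the two sides of this step?

Let us start with the groups on the reacting atoms as the drawing gives them: C8 carries a methoxy group and a hydrogen, C9 carries the carbonyl oxygen, C2 carries a hydrogen, and C7 carries a phenyl ring with a cyano group meta to the point of attachment: `CO[C@H:8]1[C:9](=O)[CH:2]=[C:7]1c1cccc(C#N)c1>>CO/[CH:8]=[C:7](\c1cccc(C#N)c1)[CH:2]=[C:9]=O`

The step drawn here, read from left to right, is an electrocyclic ring opening of a cyclobutenone to a vinylketene.

On the left stands a four-membered carbocycle, bonded in the sequence C8, C9, C2, C7 and closed back to C8, with a ketone at C9 and a ring double bond between C2 and C7. C8 is a stereocentre as drawn, and it lies between the carbonyl carbon C9 and the aryl-bearing C7. On the right stands an open chain, and the aryl ring is the one ring left. One end of the chain is the methoxy-bearing C8, and the other end is the oxygen on C9.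

The C9-C8 bond breaks, and it is the one bond that is gone. No pair of atoms that is unbonded on the left is bonded on the right. C7-C8 rises to a double bond. C2-C7 drops to a single bond. C9-C2 rises to a double bond, and C9 now has double bonds to both C2 and its oxygen, which makes up the ketene unit. C8 is no longer a stereocentre. The new double bond has a drawn geometry instead, with the methoxy group on the same side as the aryl ring and opposite the ketene chain.

Each reaction energy is taken between the reactant and the product, each at its lowest located minimum; electronic energies in the gas phase are used throughout; both levels are run on one set of geometries, from B3LYP-D3(BJ)/def2-SVP.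

This step's reaction energy reads -2.3 kcal/mol at B3LYP-D3(BJ)/def2-SVP and -3.9 kcal/mol at B3LYP-D3(BJ)/def2-TZVP; that is a shift of -1.6 kcal/mol.

Over 919 counted steps of this class, the same change of level shifts the reaction energy by -1.8 kcal/mol in the median, by -2.9 kcal/mol to -0.7 kcal/mol in eight of ten; among those counted, this step lies inside that span.

As to a further step of the class, take 1.8 kcal/mol off the value at B3LYP-D3(BJ)/def2-SVP, and the result estimates its reaction energy at B3LYP-D3(BJ)/def2-TZVP, usually to within 1.1 kcal/mol, as far as that span reaches from the median; the margin is on the shift between the two levels alone, not on how accurate either level is.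

Worked on this step, -2.3 kcal/mol less 1.8 kcal/mol makes -4.1 kcal/mol; at B3LYP-D3(BJ)/def2-TZVP the calculation gives -3.9 kcal/mol, 0.2 kcal/mol away, inside the margin.

How often such an estimate holds was counted on some computed cases of the class; for further cases it may hold less often.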